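`O=[C:8]1[CH2:2][C@@H:1](C2CC2)[CH2:3]1`

Notes to self, read the drawing first. The reactant is a four-membered ring ketone. C8 carries the oxygen, and the methylene carbons C2 and C3 sit on either side of it. C1 closes the ring between C2 and C3, and it bears one hydrogen and the cyclopropyl group. The whole change to keep in view: `O=[C:8]1[CH2:2][C@@H:1](C2CC2)[CH2:3]1>>O=[C:8]=[CH2:2].C1CC1[CH:1]=[CH2:3]`. C2-C1 and C3-C8 break. C2-C8 rises to a double bond in the ketene, and C1-C3 rises to a double bond in the alkene that keeps the cyclopropyl group.

As drawn, from left to right, this step is a [2+2] cycloreversion of a cyclobutanone to a ketene and an alkene.

The forecaster reasoned that the two ring bonds must be largely broken before the two new pi bonds form. The forecaster pictured C2-C1 as the bond that should go furthest at the saddle point. It expected partial radical or cationic character on C1. The cyclopropyl group should stabilize that center and ease the climb. For the overall energy, the forecaster reasoned that the two lost single bonds are only partly repaid by the two new pi bonds. It thought the ketene an intrinsically unstable group, and it concluded that the step should stay uphill.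

Energies are given in electronic energy at ωB97M-V/def2-TZVP//B3LYP-D3(BJ)/def2-SVP in the gas phase, unless something else is named, and a barrier is counted from the reactant at its lowest located minimum.

Start from the bare saddle point, where the calculation finds a barrier in electronic energy above the reactant at its lowest located minimum at ωB97M-V/def2-TZVP//B3LYP-D3(BJ)/def2-SVP in the gas phase that comes to 50.0 kcal/mol. For the climb itself, the blind forecast of 52.0 kcal/mol for the barrier in electronic energy above the reactant at its lowest located minimum at ωB97M-V/def2-TZVP//B3LYP-D3(BJ)/def2-SVP in the gas phase lies 2.0 kcal/mol over the calculated value and counts as a hit.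

Now up the ladder of energy kinds, one term at a time. The next rung brings a barrier in electronic energy with zero-point energy above the reactant at its lowest located minimum at ωB97M-V/def2-TZVP//B3LYP-D3(BJ)/def2-SVP in the gas phase that comes to 48.0 kcal/mol. The enthalpy of activation is the heat content of the saddle point minus that of the reactant, with zero-point energy, thermal energy and the pressure-volume term included. On this rung the calculation has a barrier in enthalpy above the reactant at its lowest located minimum at ωB97M-V/def2-TZVP//B3LYP-D3(BJ)/def2-SVP in the gas phase that comes to 48.1 kcal/mol. Moving on to free energy brings in a barrier in free energy (harmonic, 1 atm) above the reactant at its lowest located minimum at ωB97M-V/def2-TZVP//B3LYP-D3(BJ)/def2-SVP in the gas phase that comes to 48.0 kcal/mol. The low modes get their own treatment in a barrier in free energy (low modes after Grimme, 1 atm) above the reactant at its lowest located minimum at ωB97M-V/def2-TZVP//B3LYP-D3(BJ)/def2-SVP in the gas phase that comes to 47.9 kcal/mol. The standard state comes last, with a barrier in free energy (harmonic, 1 M) above the reactant at its lowest located minimum at ωB97M-V/def2-TZVP//B3LYP-D3(BJ)/def2-SVP in the gas phase that comes to 48.0 kcal/mol, and beside it stands a barrier in free energy (low modes after Grimme, 1 M) above the reactant at its lowest located minimum at ωB97M-V/def2-TZVP//B3LYP-D3(BJ)/def2-SVP in the gas phase that comes to 47.9 kcal/mol.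

Back to the two ends of the step. Splitting the ring into the ketene and the alkene comes with a reaction energy of 25.6 kcal/mol in electronic energy between the separate, relaxed molecules of the two sides at ωB97M-V/def2-TZVP//B3LYP-D3(BJ)/def2-SVP in the gas phase. The blind forecast of 27.0 kcal/mol for the reaction energy in electronic energy between the separate, relaxed molecules of the two sides at ωB97M-V/def2-TZVP//B3LYP-D3(BJ)/def2-SVP in the gas phase lies 1.4 kcal/mol over the calculated value and counts as a hit.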